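`CC(C)/[CH:7]=[S+:6]/[O-:4].C[C:5](C=O)=[CH2:1]`

Look at the two partners before anything else. What sits on the reacting atoms? One molecule has an isopropyl group and a hydrogen on C7, which is double-bonded to S6; S6 bears the formal positive charge and holds O4, which bears the formal negative charge. The other molecule has a methyl group and an aldehyde group on C5, and its double bond runs to C1, a methylene end. Here is the reaction as drawn: `CC(C)/[CH:7]=[S+:6]/[O-:4].C[C:5](C=O)=[CH2:1]>>CC(C)[C@@H:7]1[S:6][O:4][CH2:1][C@@:5]1(C)C=O`. The step drawn here, read from left to right, is a 1,3-dipolar cycloaddition of a sulfine (a thiocarbonyl oxide) to an alkene.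

Which bonds change? C7-C5 forms and O4-C1 forms, while C7-S6 drops to a single bond and C5-C1 drops to a single bond. The product as drawn is a five-membered ring of C7, S6, O4, C1 and C5. At the saddle point the reacting atoms form a ring of five atoms, and its shape is exo, with the aldehyde's carbonyl group s-trans to the C5-C1 double bond. That saddle point and the minima on both sides were optimised at B3LYP-D3(BJ)/def2-SVP; every other level is a single point on those geometries.

What is open? How high is the barrier, and what does a change of level do to it? Unless something else is named, an energy here is an electronic energy at B3LYP-D3(BJ)/def2-SVP in the gas phase, and a barrier is counted from the separated molecules.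

Take the shifts one at a time. Which way does the first one go? In electronic energy in the gas phase, the change from B3LYP-D3(BJ)/def2-SVP to B3LYP/def2-SVP//B3LYP-D3(BJ)/def2-SVP raises the barrier, counted from the separated molecules, by 10.9 kcal/mol. Which way this time? In electronic energy in the gas phase, the change from B3LYP-D3(BJ)/def2-SVP to PBE0-D3(BJ)/def2-TZVP//B3LYP-D3(BJ)/def2-SVP raises the barrier, counted from the separated molecules, by 8.5 kcal/mol.

And the barriers themselves? Starting from the geometry's own level, the barrier in electronic energy above the separated molecules in the gas phase, always with the saddle point and the minima on both sides as optimised at B3LYP-D3(BJ)/def2-SVP, comes to 4.7 kcal/mol at B3LYP-D3(BJ)/def2-SVP, 15.6 kcal/mol at B3LYP/def2-SVP and 13.1 kcal/mol at PBE0-D3(BJ)/def2-TZVP.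

What about the product side? For the same three levels, you start with a -37.3 kcal/mol reaction energy in electronic energy between the separate, relaxed molecules of the two sides at B3LYP-D3(BJ)/def2-SVP in the gas phase. Then comes a -26.5 kcal/mol reaction energy in electronic energy between the separate, relaxed molecules of the two sides at B3LYP/def2-SVP//B3LYP-D3(BJ)/def2-SVP in the gas phase. Last stands a -27.5 kcal/mol reaction energy in electronic energy between the separate, relaxed molecules of the two sides at PBE0-D3(BJ)/def2-TZVP//B3LYP-D3(BJ)/def2-SVP in the gas phase.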